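Start with the bonds: in `CC[C:6]#[N+:4][N-:8]C.CC(=O)[C:1](C)=[CH2:2]>>CC[C:6]1=[N:4][N:8](C)[CH2:2][C@@:1]1(C)C(C)=O`, C6-C1 and N8-C2 form, C6-N4 drops to a double bond and C1-C2 drops to a single bond. The step drawn here, read from left to right, is a 1,3-dipolar cycloaddition of a nitrile imine to an alkene.

What are you looking at on the left? The nitrile imine is an open chain of C6, N4 and N8. C6 carries an ethyl group and is triply bonded to N4. N4 bears the formal positive charge. N8 bears the formal negative charge and a methyl group. Its partner, the alkene, is also a ketone. C2 is a methylene end with two hydrogens. C1 carries a methyl group and an acetyl group, and the carbonyl carbon of that acetyl group is bonded directly to C1.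

And on the right? You have one neutral molecule, with both formal charges gone. Its ring has five atoms, in the order C6, N4, N8, C2, C1. Which atom changes most visibly in its surroundings? Look at C1: it is bonded to four carbons, namely C6, C2, its methyl carbon and the acetyl carbon, and it is drawn as a stereocentre with one definite configuration.

Each reaction energy is taken between the separate, relaxed molecules of the two sides; electronic energies in the gas phase are used throughout; only the level of the energy changes: the geometries are those of B3LYP-D3(BJ)/def2-SVP. This step's reaction energy is -63.2 kcal/mol at B3LYP-D3(BJ)/def2-SVP and -55.3 kcal/mol at B3LYP-D3(BJ)/def2-TZVP: a shift of +7.9 kcal/mol. In this class, with 323 steps counted, the shift has its median at +6.8 kcal/mol; +5.8 kcal/mol to +9.1 kcal/mol holds eight of ten; this step, one of those counted, lies inside that span. For a further step of this class, add 6.8 kcal/mol to the value at B3LYP-D3(BJ)/def2-SVP, and the result estimates its reaction energy at B3LYP-D3(BJ)/def2-TZVP, usually to within 2.3 kcal/mol (how far the span above reaches from its median); the margin is on the shift between the two levels alone, not on how accurate either level is. For this step the rule yields -63.2 kcal/mol plus 6.8 kcal/mol, that is -56.4 kcal/mol; the calculation at B3LYP-D3(BJ)/def2-TZVP has -55.3 kcal/mol, a gap of 1.1 kcal/mol, inside the margin.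

How often such an estimate holds was counted on some computed cases of the class; for further cases it may hold less often.

B3LYP-D3(BJ)/def2-TZVP puts this step's reaction energy too high: on the same geometries ωB97M-V/def2-TZVP gives -68.5 kcal/mol.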